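Take the step as drawn, `[H]/N=[C:7](/N)[C:9](=C)/[C:2](C)=[N:8]/N>>[H]/N=[C:7](/N)[N:8](N)[C:2](C)=[C:9]=C`, and look at which groups sit around the reacting atoms. A class means here the same pattern of bonds that form, break or change their order, between the same elements; its members are steps of two public data sets, computed anew.

On the left of the arrow, C7 is the carbon of an amidine group: it carries an imine nitrogen with its hydrogen, an amino group, and a single bond to C9. C9 is an alkene carbon, joined to C7 and C2 by single bonds and to a terminal methylene group by a double bond. C2 carries a methyl group and a double bond to N8. N8 carries an amino group, and this end of the molecule is a hydrazone. None of the four reacting atoms bears a hydrogen of its own.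

The reacting atoms lie along one chain in the order C7, C9, C2, N8, and the two ends of that chain are not bonded to each other in the reactant. In this step the new bond C7-N8 forms, joining those two ends. C7-C9 breaks, and the amidine group is lost from C9. C2-C9 rises to a double bond. C2-N8 drops to a single bond. At the saddle point, the reacting atoms form a ring of four atoms. No hydrogen changes its atom anywhere in the step.

What is new in the product is an allene, with C9 double-bonded on both sides, and a nitrogen, N8, that bears C7, C2 and its amino group.

Electronic energies in the gas phase, barriers from the minimum at the reactant end of the path; both levels on geometries from B3LYP-D3(BJ)/def2-SVP. 69.4 kcal/mol at B3LYP/def2-SVP, 69.9 kcal/mol at B3LYP-D3(BJ)/def2-SVP: this step's barrier moves by +0.5 kcal/mol between the two. Eight of ten of the 282 steps of its class computed alike show a move between -0.8 kcal/mol and +0.5 kcal/mol, with a median of -0.1 kcal/mol: this step lies at the upper edge of that span. A small median move, -0.1 kcal/mol: what counts on a next step of this class computed alike is the allowance, 0.7 kcal/mol around the barrier at B3LYP/def2-SVP with the median added: it held in eight of ten or more of these steps. On this step itself 69.4 kcal/mol with the median added gives 69.3 kcal/mol, 0.6 kcal/mol from the 69.9 kcal/mol at B3LYP-D3(BJ)/def2-SVP: within that allowance; taken as it is, the barrier at B3LYP/def2-SVP misses that at B3LYP-D3(BJ)/def2-SVP by 0.5 kcal/mol; this step is itself among the 282 steps counted.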